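Given `C[C:4](=[O:1])[C:5](F)=[C:3](C)[CH3:8]>>C/[C:4]([OH:1])=[C:5](\F)[C:3](C)=[CH2:8]`, with H8-O1 to be made and H8-C8 to be broken, what happens between the named atoms? The step drawn here, read from left to right, is a [1,5] sigmatropic shift of hydrogen from a methyl group, cis to the carbonyl group, to the oxygen of an enone or enal, giving a dienol. The reactant `C[C:4](=[O:1])[C:5](F)=[C:3](C)[CH3:8]` has its carbonyl group at C4-O1, and C4 also bears a methyl group. C5, joined to C4, bears fluorine and is double-bonded to C3. C3 bears two methyl groups, and one of them is the C8 methyl group that holds H8. H8 moves from C8 to O1. C4-O1 drops to a single bond and C5-C4 rises to a double bond. C3-C5 drops to a single bond and C8-C3 rises to a double bond. In the product `[CH2:8]=[C:3](C)/[C:5](F)=[C:4](/C)[OH:1]`, C4 bears a hydroxyl group, and C8 is a methylene end on C3. In the steps of this class one molecule passes through the saddle point; either barrier is a height above the reactant at its lowest located minimum; energies, harmonic frequencies and geometries are from B3LYP-D3(BJ)/def2-SVP, gas phase. A barrier with zero-point energy is the electronic barrier plus the change in the energy that vibrations retain at absolute zero. On this step a correction of -2.9 kcal/mol links the electronic barrier, 31.0 kcal/mol, to the barrier with zero-point energy, 28.1 kcal/mol. Among 225 steps of this class the correction runs from -2.8 kcal/mol to -2.5 kcal/mol in four cases of five, with -2.6 kcal/mol as its median; the step told here lies under that range. The class's lesson for a further step: electronic barrier less 2.6 kcal/mol for the barrier with zero-point energy; a margin of 0.2 kcal/mol covered at least four in five counted steps. Here: 28.4 kcal/mol with the median correction, 28.1 kcal/mol by the calculation: 0.3 kcal/mol apart, outside the margin.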